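What could the forecaster see? It had the drawn structures and the bonds that change. It had no number from the calculation. I write the step down before anything else: `c1cc(CO[C@H]2[C@@H](C[C:9](O)[CH:1]=[CH:4]2)O)ccc1F.[CH2:3]=[CH:8]C#N>>O[C@@:9]1([CH2:3][CH:8]C#N)[CH:1]=[CH:4][C@H]([C@H](O)C1)OCc1ccc(F)cc1`. The drawing shows an addition of a carbon radical to an alkene that carries an acceptor group.

I read the drawing. C9 is a ring carbon with a hydroxyl group and an unpaired electron, and it is bonded to C1. C1 and C4 are joined by a double bond in the ring. In the acrylonitrile, C3 is the methylene end and C8 carries the cyano group. C9-C3 is the bond that forms. C3-C8 becomes single. The product is drawn with the unpaired electron on C8.

Now the forecaster's reasoning. The forecaster reasoned that the unpaired electron would be shared over an allyl system and enriched by the oxygen lone pair. It expected a good polar match with the electron-poor alkene, and it thought that charge transfer toward the cyano-bearing fragment would lower the barrier. Against that, it argued that addition would sacrifice the allylic delocalisation. The forecaster judged that the cyano group would give back only part of it, so the driving force should be weak. It expected the tertiary ring centre to add some further cost. The forecaster pictured a weak contact between the hydroxyl group and the nitrile nitrogen before attack. It reasoned that this binding would be partly lost at the geometry of attack, which would add to the barrier. From these effects the forecaster guessed one figure for the barrier. The forecaster expected the weak driving force to give a forming C9-C3 bond somewhat longer than in additions of reactive alkyl radicals, but it had Hammond's postulate backwards: a weaker driving force points to a later transition state and a shorter forming bond. It guessed one figure for that length too.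

I turn to the energies. For these, counting starts at the complex of the two partners, in gas-phase electronic energy. The origin of the energies and geometries is OrbMol v2, a neural network potential.

I take the height of the step. The calculation assigns it a barrier of 16.7 kcal/mol. The blind forecast of 13.0 kcal/mol for the barrier ended up 3.7 kcal/mol too low. The barrier counts from a single arrangement and conformer of the partners, and a lower one may exist.

Next comes the balance between the two sides. Here I find a reaction energy of -1.0 kcal/mol between the two end minima.

Now the geometry, one bond at a time. I begin with the alkene bond of the acrylonitrile. Its three pictures show C3-C8 of length 1.33 Å at the reactant end of the path, C3-C8 measuring 1.38 Å at the saddle point and C3-C8 measuring 1.49 Å at the product end of the path.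

I move to the ring. The ring bond beside C9 appears with C9-C1 at 1.38 Å at the reactant end of the path, C9-C1 measuring 1.45 Å in the transition structure and C9-C1 measuring 1.51 Å in the path's last minimum. Its neighbour in the ring comes with C1-C4 of length 1.38 Å at the path's reactant end, C1-C4 measuring 1.34 Å in the transition state and C1-C4 measuring 1.33 Å in the path's last minimum.

The new bond remains. The optimised structures have a C9-C3 length of 1.56 Å at the path's end and C9-C3 measuring 2.14 Å in the transition structure. The forecast of 2.25 Å for C9-C3 proved 0.11 Å too long. The potential was fitted to ωB97M-V in def2-TZVPD.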